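`[CH:8]#[N+:3][NH-:6].C[Si](C)(C)O[CH:9]=[CH2:2]`

I start with the ring. Five atoms take part: C8, N3, N6, C9 and C2. Three of them come from `[CH:8]#[N+:3][NH-:6]`, where C8, N3 and N6 stand in a row. N3 carries the formal positive charge and N6 the negative one. The other two come from `C[Si](C)(C)O[CH:9]=[CH2:2]`, the carbon-carbon double bond of the silyl enol ether. C9 bears the silyloxy oxygen. C2 is the methylene end.

Now the product, `C[Si](C)(C)O[C@@H:9]1[NH:6][N:3]=[CH:8][CH2:2]1`. I read it atom by atom. C8 is joined to C2, and N6 is joined to C9. These are the two new bonds: C8-C2 forms and N6-C9 forms. The ends of the three-atom partner have each found one alkene carbon, so a five-membered ring closes. Inside the partners, C2-C9 drops to a single bond. The triple bond drawn between C8 and N3 is a double bond in the product. No bond breaks outright.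

I write down what is open. Where on the path does the transition state lie? How high is the barrier? Do the two new bonds change together or one after the other? I answer nothing yet. I walk the path.

Conventions come now, ahead of any number. For the energies, the level is B3LYP-D3(BJ)/def2-SVP in the gas phase and the energies are given in electronic energy, unless something else is named; a barrier is counted from the complex of the two partners. For the bonding measures, charges are IAO charges and bond orders are Wiberg bond orders in the IAO basis.

I go to the top of the energy profile. There I want the two distances between the partners and their bond orders. The calculation finds that at 24% of the stretch of the path in which the bonds change the electronic energy at B3LYP-D3(BJ)/def2-SVP in the gas phase is 11.3 kcal/mol above the complex of the two partners, with C8-C2 at 2.22 Å (bond order 0.30), N6-C9 at 2.66 Å (0.14). This is the saddle point itself, for which the computed statement is that the transition state lies at 24% of the stretch of the path in which the bonds change. That settles the question of where.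

Next the height. The path itself has an 11.3 kcal/mol barrier in electronic energy above the complex of the two partners at B3LYP-D3(BJ)/def2-SVP in the gas phase. A single-point energy on the same geometry yields a 13.3 kcal/mol barrier in electronic energy above the complex of the two partners at ωB97M-V/def2-TZVP//B3LYP-D3(BJ)/def2-SVP in the gas phase.

Now I move on toward the product side. What I want to see there is each of the two ring-closing contacts, and where the energy stands. In the calculation, at 74% of the stretch of the path in which the bonds change the electronic energy at B3LYP-D3(BJ)/def2-SVP in the gas phase is 22.8 kcal/mol below the complex of the two partners, with C8-C2 at 1.54 Å (bond order 0.97), N6-C9 at 2.09 Å (0.63). I leave the two points side by side for comparison.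

The remaining question is that of sequence. I take each new bond at its midpoint of change. For the carbon-carbon contact, C8-C2 is half changed at 35% of the stretch of the path in which the bonds change. For the nitrogen-carbon contact, N6-C9 is half changed at 60% of that stretch. As for the sequence, along the path C8-C2 changes before N6-C9.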